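The question is which bonds change in the step `CCOC(=O)[C:8]1=[N:9][C@@H:6](C)[CH2:1]1>>CCOC(=O)[C:8](/[N:9]=[CH:6]/C)=[CH2:1]`, and how high its barrier is. One bond has to break, C1-C6, and no pair of atoms that stands apart in the reactant has to be joined. C1-C8 rises to a double bond. N9-C6 rises to a double bond. C8-N9 drops to a single bond.

These changes can be read off the structures, beginning with the reactant. Its ring has four atoms: C1, C8, N9 and C6 in that order, with C6 bonded back to C1. C8 carries the ester group and is doubly bonded to N9. C6 carries the methyl group and one hydrogen, and it is a stereocentre as drawn. C1 is a methylene carbon with two hydrogens.

Now the product. The ring is gone, and the same four atoms stand in an open chain, with C1 at one end and C6 at the other. C1 is a methylene end, doubly bonded to C8. C8 still bears the ester group and is singly bonded to N9. N9 is doubly bonded to C6, which still bears the methyl group and its hydrogen. No hydrogen has moved, and neither substituent has left its atom. C6 is no stereocentre in the product as drawn.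

Counted over these four atoms, the reactant has four links, one of them double, and the product has three links, two of them double, so the bond pairs among them number five on each side. One molecule goes in, one molecule comes out, and nothing enters or leaves. The question left is how high the barrier of this reshuffling is.

Energies are electronic, at B3LYP-D3(BJ)/def2-SVP; the barrier is counted from the minimum at the reactant end of the path; each number in a solvent rests on single points at the gas-phase geometries and is set against the gas phase; 0.5 kcal/mol or less counts as about the same. The calculation gives the ring opening a barrier of 30.8 kcal/mol in the gas phase. In acetonitrile the conductor-like model lowers the barrier by 0.4 kcal/mol and SMD raises it by 0.6 kcal/mol: the first counts as about the same as in the gas phase. In toluene the conductor-like model lowers the barrier by 0.2 kcal/mol and SMD raises it by 0.7 kcal/mol: the first counts as about the same as in the gas phase. Acetonitrile and toluene leave the barrier about where the other does, 0.2 kcal/mol apart, both in the conductor-like model. Charges are IAO charges. The labelled atoms are C1, the methylene carbon, C6, the carbon with the methyl group, C8, the carbon with the ester group, and N9, the nitrogen; at them C1-C6 breaks, C1-C8 rises to a double bond, N9-C6 rises to a double bond and C8-N9 drops to a single bond. The labelled atoms bear about as much charge, whatever its sign, at the transition state as at the reactant end of the path. Of every 100 steps computed alike whose labelled atoms bear about as much charge, signs aside, at the transition state, acetonitrile in the conductor-like model lowers the barrier in 48, leaves it about the same in 35 and raises it in 17: this step is one of the 35 with about the same barrier; in SMD acetonitrile raises this step's barrier.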